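In `CO[C:6]1=[CH:9][CH:7]=[CH:1]C1.CCC[CH:8]=[O:3]>>CCC[C@H:8]1[C@@:6]2(OC)C[C@H:1]([CH:7]=[CH:9]2)[O:3]1`, the methoxy group sits on C6, one end of the diene C6, C9, C7, C1, while the other end, C1, carries only hydrogen and the ring methylene. The carbonyl carbon C8 bears the propyl chain, and O3 bears nothing further. The step drawn here, read from left to right, is a hetero-Diels-Alder reaction of a diene with a heterodienophile. Two bonds form, C6-C8 and C1-O3. As drawn, C8-O3 drops to a single bond, C6-C9 and C7-C1 drop to single bonds, and C9-C7 rises to a double bond. The transition state treated here is the exo one, and its reacting atoms form a ring of six atoms.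

The forecaster reasoned that the methoxy group should activate the diene toward the carbonyl. It reasoned that the electronic match should be imperfect because the electrophilic carbon C8 would bond to the methoxy-bearing C6 itself. A quaternary centre at C6 should add a further cost. A carbonyl should also be a poorer partner than an alkene in the absence of a Lewis acid. For the reaction energy, the forecaster reasoned that two pi bonds would be traded for two sigma bonds. It argued that the strong carbonyl pi bond would limit the gain. The step should then run downhill, with less gain than a reaction between hydrocarbons.

Turning to the numbers, unless something else is named, barriers are counted from the separated molecules and given in electronic energy, in the gas phase, at ωB97M-V/def2-TZVP//B3LYP-D3(BJ)/def2-SVP. The calculation finds a barrier of 25.7 kcal/mol in electronic energy above the separated molecules at ωB97M-V/def2-TZVP//B3LYP-D3(BJ)/def2-SVP in the gas phase. The blind forecast of 29.0 kcal/mol for the barrier in electronic energy above the separated molecules at ωB97M-V/def2-TZVP//B3LYP-D3(BJ)/def2-SVP in the gas phase turned out 3.3 kcal/mol too high.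

This saddle point can be quoted in several kinds of energy. With zero-point energy the step carries a barrier of 27.7 kcal/mol in electronic energy with zero-point energy above the separated molecules at ωB97M-V/def2-TZVP//B3LYP-D3(BJ)/def2-SVP in the gas phase. In enthalpy it carries a barrier of 26.8 kcal/mol in enthalpy above the separated molecules at ωB97M-V/def2-TZVP//B3LYP-D3(BJ)/def2-SVP in the gas phase. The free energy of activation is the difference in Gibbs free energy between the saddle point and the separated reactants in a chosen standard state, the quantity that enters the rate expression of transition-state theory. The harmonic treatment yields a barrier of 40.9 kcal/mol in free energy (harmonic, 1 atm) above the separated molecules at ωB97M-V/def2-TZVP//B3LYP-D3(BJ)/def2-SVP in the gas phase. The treatment of the low modes after Grimme yields a barrier of 41.5 kcal/mol in free energy (low modes after Grimme, 1 atm) above the separated molecules at ωB97M-V/def2-TZVP//B3LYP-D3(BJ)/def2-SVP in the gas phase. On the molar standard state, the harmonic treatment gives a barrier of 39.1 kcal/mol in free energy (harmonic, 1 M) above the separated molecules at ωB97M-V/def2-TZVP//B3LYP-D3(BJ)/def2-SVP in the gas phase. The low modes after Grimme, on that same standard state, give a barrier of 39.6 kcal/mol in free energy (low modes after Grimme, 1 M) above the separated molecules at ωB97M-V/def2-TZVP//B3LYP-D3(BJ)/def2-SVP in the gas phase.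

The level of theory is the other variable. Keeping the structures of the saddle point and of the minima on both sides as B3LYP-D3(BJ)/def2-SVP gave them, the barrier in electronic energy above the separated molecules in the gas phase is 22.3 kcal/mol at B3LYP-D3(BJ)/def2-SVP, 22.6 kcal/mol at M06-2X/6-31G(d), 26.5 kcal/mol at M06-2X/def2-TZVP, 19.6 kcal/mol at PBE0-D3(BJ)/def2-SVP and 25.7 kcal/mol at ωB97M-V/def2-TZVP. Each level can then be set against the one that supplied the geometries. In the first comparison, set against B3LYP-D3(BJ)/def2-SVP, M06-2X/6-31G(d)//B3LYP-D3(BJ)/def2-SVP moves the barrier, counted from the separated molecules, by 0.3 kcal/mol: the two values count as about the same; both barriers are in electronic energy in the gas phase. Next, set against B3LYP-D3(BJ)/def2-SVP, M06-2X/def2-TZVP//B3LYP-D3(BJ)/def2-SVP raises the barrier, counted from the separated molecules, by 4.2 kcal/mol; both barriers are in electronic energy in the gas phase. Finally, set against B3LYP-D3(BJ)/def2-SVP, PBE0-D3(BJ)/def2-SVP//B3LYP-D3(BJ)/def2-SVP lowers the barrier, counted from the separated molecules, by 2.7 kcal/mol; both barriers are in electronic energy in the gas phase.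

The step leads to the bridged product `CCC[C@@H]1O[C@H]2C=C[C@]1(OC)C2`. The path shows a reaction energy of -1.9 kcal/mol in electronic energy between the minima at the two ends of the path at ωB97M-V/def2-TZVP//B3LYP-D3(BJ)/def2-SVP in the gas phase. The same ends show a reaction energy of 3.1 kcal/mol in electronic energy between the minima at the two ends of the path at B3LYP-D3(BJ)/def2-SVP in the gas phase. The two sides show a reaction energy of -7.5 kcal/mol in electronic energy between the separate, relaxed molecules of the two sides at ωB97M-V/def2-TZVP//B3LYP-D3(BJ)/def2-SVP in the gas phase. The blind forecast of -14.0 kcal/mol for the reaction energy in electronic energy between the separate, relaxed molecules of the two sides at ωB97M-V/def2-TZVP//B3LYP-D3(BJ)/def2-SVP in the gas phase turned out 6.5 kcal/mol too low.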